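Notes to self: start at the reactant end of the path, where every bond is still as drawn. The reaction is `CCO[C@H:3]1[CH2:1][CH:5]=[N:4]1>>CCO/[CH:3]=[N:4]\[CH:5]=[CH2:1]`.

Left side: a four-membered ring of three carbons and one nitrogen, with an ethoxy group on one ring carbon. Walk round it with the labels. The ring runs C3, C1, C5, N4 and back to C3. C3 carries the ethoxy group and one hydrogen. C1 is the methylene carbon. C5 has one hydrogen and a double bond to N4.

Right side: no ring. An open chain runs from the ethoxy oxygen through C3, N4 and C5 to C1, and C1 is now a methylene end. Read along that chain: C3 to N4 double, N4 to C5 single, C5 to C1 double. C3 and C5 each keep their hydrogen and C1 keeps both of its hydrogens, and no hydrogen moves. The two sides are isomers.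

Now the list of changes, from comparing the two drawings. C1-C3 breaks; that is the ring bond between the methylene carbon and the carbon with the ethoxy group. C1-C5 rises to a double bond. N4-C3 rises to a double bond. C5-N4 drops to a single bond. None of the bonds inside the ethoxy group is on this list.

As drawn, from left to right, this step is a four-electron ring opening of a 1-azetine.

What is open: where does the transition state lie, how high is it, and how many stages does the path run in? What follows is electronic energy at B3LYP-D3(BJ)/def2-SVP in the gas phase wherever nothing else is named, with each barrier counted from the minimum at the reactant end of the path. Also, bond orders are Wiberg bond orders in the IAO basis.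

The bond to watch along the way is C1-C3, the one that breaks. Look at the distance between those two ring atoms and at the bond order that goes with it, partway up the climb. At 50% of the stretch of the path in which the bonds change the electronic energy at B3LYP-D3(BJ)/def2-SVP in the gas phase is 34.0 kcal/mol above the minimum at the reactant end of the path, with C1-C3 at 2.11 Å (bond order 0.58).

Next, the top of the path. Where is it? The transition state lies at 57% of the stretch of the path in which the bonds change. Judged by how far the bond changes have come, the transition state is central.

How high is that saddle point? It stands at a barrier of 34.5 kcal/mol in electronic energy above the minimum at the reactant end of the path at B3LYP-D3(BJ)/def2-SVP in the gas phase. Beside it stands a barrier of 38.5 kcal/mol in electronic energy above the minimum at the reactant end of the path at ωB97M-V/def2-TZVP//B3LYP-D3(BJ)/def2-SVP in the gas phase.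

How many stages, then? The path runs in one stage.

Past the saddle point, go back to C1 and C3 and read the distance between them once more, this time toward the close of the stretch. At 96% of the stretch of the path in which the bonds change the electronic energy at B3LYP-D3(BJ)/def2-SVP in the gas phase is 20.0 kcal/mol above the minimum at the reactant end of the path, with C1-C3 at 2.41 Å (bond order 0.15). The point at 96% of that stretch is not the path's end: its energy stands 35.9 kcal/mol above the minimum at the product end of the path. The step has a reaction energy in electronic energy between the minima at the two ends of the path at B3LYP-D3(BJ)/def2-SVP in the gas phase that comes to -15.9 kcal/mol.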